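I start with what the forecaster had. It had the two drawn structures, the bonds that change, the level and the medium. It had no number from the calculation. I hold myself to the same view for a moment.

The reactant is `c1coc([C@H:5]2C[CH:2]=[CH:3][CH:7]=[CH:9]2)n1`. I read it slowly. A six-membered carbon ring carries an oxazole ring on C5. C5 also bears H5 and is saturated. Going round from C5 I meet C9, C7, C3 and C2, and then one methylene carbon that closes the ring back to C5. The drawn double bonds are C9-C7 and C3-C2. The product is `c1coc([C:5]2=[CH:9][CH:7]=[CH:3][CH2:2]C2)n1`. Now the former H5 stands on C2, and C5 has become an unsaturated carbon that still bears the oxazole ring.

I commit to the bookkeeping. H5-C5 breaks. H5-C2 forms. C5-C9 rises to a double bond. C9-C7 drops to a single bond. C7-C3 rises to a double bond. C3-C2 drops to a single bond. No other bond is touched. The hydrogen goes from one end of a five-carbon chain to the other, and the double bonds move along by one position.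

Now the forecast. The forecaster reasoned that the oxazole ring would be conjugated with the diene only in the product. It expected the product to be the more stable isomer for that reason, and it thought that this should help the barrier somewhat. The forecaster argued that a hydrogen shift in a six-membered ring should be demanding in itself, since C2 and C5 would be kept apart by the ring. It also thought that the heteroaryl group would weaken the bond from C5 to H5 slightly, so that the barrier should come down relative to the parent diene. The forecaster pictured the hydrogen roughly midway between the two carbons, and it expected both partial bonds to be stretched beyond a normal single bond. It guessed the hydrogen to be somewhat closer to C5 than to C2. For the position of the transition state its guess was central.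

I turn to the optimised saddle point, geometry first. I begin where the hydrogen leaves. The path starts with H5-C5 at 1.11 Å at the reactant end of the path, and the saddle point has H5-C5 at 1.51 Å at the transition state. For this bond, the forecast of 1.40 Å for H5-C5 is 0.11 Å shorter than the calculated value and counts as a hit.

Next, where the hydrogen lands. The calculation finds H5-C2 at 1.55 Å, and the path closes with H5-C2 at 1.11 Å at the product end of the path. The blind forecast of 1.47 Å for H5-C2 at the transition state is 0.08 Å shorter than the calculated value and counts as a hit.

Lengths are one measure. I want bond orders too, and they need a definition: the charges are IAO charges and the bond orders are of Wiberg's kind, in the IAO basis, at B3LYP-D3(BJ)/def2-SVP. At the saddle point I read H5-C5 with a bond order of 0.43 at the transition state and H5-C2 with a bond order of 0.41. The carbon chain comes next. It has C5-C9 with a bond order of 1.30, C9-C7 with a bond order of 1.50 and C7-C3 with a bond order of 1.40. The remaining link is C3-C2 with a bond order of 1.43.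

How far along is each bond to hydrogen? H5-C5 stands at 52% of its change in bond order. H5-C2 stands at 44% of its change in bond order. In the mean, the two forming and breaking bonds have made 48% of their change in bond order on average. The calculation also assigns a synchronicity of 0.91 at the transition state, and along the path the bonds change in one stage. As to where the saddle point lies on the way, the blind forecast that the transition state would be central holds: this is a central transition state.

Only the energies are left. I fix the convention before I quote any: the level is ωB97M-V/def2-TZVP//B3LYP-D3(BJ)/def2-SVP in the gas phase and the energies are given in electronic energy, unless something else is named; a barrier is counted from the reactant at its lowest located minimum. The two sides of the reaction are separated by a -5.3 kcal/mol reaction energy in electronic energy between the separate, relaxed molecules of the two sides at ωB97M-V/def2-TZVP//B3LYP-D3(BJ)/def2-SVP in the gas phase. I check the medium as well. Going from the gas phase to a conductor-like polarizable continuum model of toluene at B3LYP-D3(BJ)/def2-SVP, in electronic energy, moves the barrier, counted from the reactant at its lowest located minimum, by 0.2 kcal/mol, which counts as about the same. Going from the gas phase to a conductor-like polarizable continuum model of acetonitrile at B3LYP-D3(BJ)/def2-SVP, in electronic energy, moves the barrier, counted from the reactant at its lowest located minimum, by 0.3 kcal/mol, which counts as about the same. Other functionals on the same geometry come next. One of them yields a barrier of 36.6 kcal/mol in electronic energy above the reactant at its lowest located minimum at PBE0-D3(BJ)/def2-TZVP//B3LYP-D3(BJ)/def2-SVP in the gas phase. Another yields a barrier of 40.8 kcal/mol in electronic energy above the reactant at its lowest located minimum at M06-2X/def2-TZVP//B3LYP-D3(BJ)/def2-SVP in the gas phase. The climb I am after comes out as a barrier of 41.2 kcal/mol in electronic energy above the reactant at its lowest located minimum at ωB97M-V/def2-TZVP//B3LYP-D3(BJ)/def2-SVP in the gas phase. Set against that value, the blind forecast of 36.0 kcal/mol for the barrier in electronic energy above the reactant at its lowest located minimum at ωB97M-V/def2-TZVP//B3LYP-D3(BJ)/def2-SVP in the gas phase lies 5.2 kcal/mol under the calculated value.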